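Every bond stays in place on both sides of this step, and every ring and group keeps its atoms, whichever molecule you pick up. In each the step is a rotation about the bond that joins two aromatic rings, through the plane. You asked how these rotations compare, and we can walk through them drawing by drawing. The source of both energies and geometries is a neural network potential, OrbMol v2.

Take molecule A, `C[C@@H]1CN(CCN1)c1c([C:1](F)(F)F)[c:4]2[n:8](-[c:6]3[c:3](cc(F)c[cH:5]3)F)[cH:2]c(C(O)=O)c(=O)c2cc1F`. Its axis is N8-C6: N8 sits in a quinolone core carrying a carboxylic acid, a ketone, a ring fluorine and a methylpiperazine, and C6 belongs to a difluorophenyl ring. Next to the axis of molecule A, C2 bears a hydrogen, C4 belongs to a fused ring, C5 bears a hydrogen and C3 bears a fluorine. In the flat form of molecule A C4 lines up with C5, and C2 with C3. C1 is the carbon of the trifluoromethyl group, on the ring atom bonded to C4.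

Now take molecule B, `c1cc[cH:11][c:14](-[n:16]2[n:15]c(-c3ccc(cc3)OC)c3[c:13]2[O:9]S(=O)(C[C@@H]3c2cc(C)c(Br)cc2)=O)[c:10]1F`. Here the axis N16-C14 joins a pyrazole to a fluorophenyl ring. The pyrazole shares an edge with a ring of carbon, sulfur and oxygen, in which O9 is bonded to C13 and to a sulfonyl sulfur. Of the four atoms beside the axis of molecule B, N15 is bare, C13 belongs to a fused ring, C11 bears a hydrogen and C10 bears a fluorine. In the flat form of molecule B C13 lines up with C11, and N15 with C10.

Then comes molecule C, `[c:24]1(-[n:21]2[c:22](nn[n:18]2)-[c:17]2ccc3OS(=O)(=O)C=Cc3c2)[c:19]2ccccc2cc[cH:20]1`. Its axis N21-C24 joins a tetrazole to a naphthalene. C17 sits in a benzene ring fused to another ring holding a sulfonyl group and an oxygen. Of the four atoms beside the axis of molecule C, N18 is bare, C22 bears an aryl ring, C20 bears a hydrogen and C19 belongs to a fused ring. Going through the plane brings C22 of molecule C past C20 and N18 past C19.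

How do the barriers rank? Gas-phase electronic energy is meant, counted from the starting form. The pyrazole compound gives a 5.1 kcal/mol barrier for molecule B. One starting conformer of each molecule was followed. The angle between the two ring planes of molecule B goes from about 55° at the start to 1° at the saddle point and to about 55° at the end. At the saddle point, where C13 of molecule B meets C11, O9···H11 is down to 2.16 Å. The end of molecule B lies 1.1 kcal/mol above the start.

The tetrazole compound takes a climb of 11.2 kcal/mol to the saddle point for molecule C. The twist about N21-C24 of molecule C reads 0° at the saddle point, against about 80° at the start and about 75° at the end. The group joined through C17-C22 of molecule C turns as well. At the saddle point, where C22 of molecule C meets C20, C17···H20 is down to 2.22 Å. End minus start of molecule C comes to 0.0 kcal/mol, and the two count as level.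

The quinolone compound passes through a saddle point 16.8 kcal/mol above the start for molecule A. The twist of one ring against the other of molecule A is about 65° at the start, 22° at the transition state and about 60° at the end. Where C4 of molecule A passes C5, C1···H5 closes to 2.39 Å in the transition state. The end minus the start of molecule A comes to 0.2 kcal/mol, and the two count as level.

Ranked by rising barrier: molecule B, molecule C, molecule A. Look again at the outer groups: molecule B holds a methoxyphenyl ring on its pyrazole and a bromomethylphenyl ring on its sulfur-containing ring, and molecule A holds its methylpiperazine on the quinolone. These molecules differ in more than the groups next to the axis. Molecule C keeps its sulfonyl group in the ring fused to its outer benzene. The potential mimics ωB97M-V/def2-TZVPD. The bonds to watch remain N8-C6, N16-C14 and N21-C24 throughout. A single transition state was located per molecule, and more may exist.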